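How much of the two new ring bonds exists at the saddle point between the substrate and the fluorobenzyl azide?

The step as drawn is `n1c([nH]c2c1cccc2)-n1c(O)c(C[C:7]#[CH:3])c(n1)C.[N:6](=[N+:4]=[N-:8])Cc1ccc(F)cc1>>c1cccc2c1[nH]c(n2)-n1nc(c(C[c:7]2[cH:3][n:6](Cc3ccc(F)cc3)[n:4][n:8]2)c1O)C`. The drawing shows a cycloaddition of an azide to a terminal alkyne that gives the 1,4-triazole.

The structures settle what has to change. In the substrate, C3 and C7 share a triple bond. C3 carries the alkyne hydrogen, and C7 carries one methylene carbon. That carbon links the alkyne to a five-membered ring with two adjacent nitrogens, which bears a methyl group, a hydroxyl group and, on nitrogen, a benzimidazole. In the azide, N6 carries the fluorobenzyl group, N4 bears the formal positive charge and N8 the formal negative charge, and N6-N4 and N4-N8 are both drawn as double bonds. Two bonds form, C3-N6 and C7-N8. The labels thus pair the carbon bearing hydrogen with the substituted nitrogen, and the carbon bearing the methylene group with the terminal nitrogen. The product holds a new five-membered ring. Around it run C7, C3, N6, N4 and N8. The drawn bonds of the substrate's other rings stay as they are.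

This leaves several questions open. How long are the two forming bonds at the saddle point, and what bond order does each carry? What has become of the triple bond and of the two azide double bonds? Which partner gives up charge? How high is the barrier, and where does the step finish? The coordinates and energies were computed with OrbMol v2 (a neural network potential). The potential approximates ωB97M-V with def2-TZVPD. A small network trained on like steps at the potential's target DFT level corrected both geometries and energies.

The optimised structure has C3-N6 of length 2.12 Å and C7-N8 at 2.15 Å in the transition state. For comparison, the calculation shows C3-N6 measuring 1.35 Å at the product end and a C7-N8 distance of 1.36 Å in the path's last minimum.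

For what comes next, GFN2-xTB gave charges and Wiberg bond orders. The transition state carries a C3-N6 bond order of 0.27 in the transition structure and a C7-N8 bond order of 0.27. The triple bond and the two azide double bonds appear there as a C3-C7 bond order of 2.57, an N6-N4 bond order of 1.45 and an N4-N8 bond order of 2.08.

Turning to the direction of electron flow between the two molecules, the substrate has given up electron density at the saddle point, and the fluorobenzyl azide has taken up electron density at the transition state.

The remaining questions concern energy. For the figures below, barriers are counted from the partners' complex, in gas-phase electronic energy. The computation finds a 25.8 kcal/mol barrier. The balance of the whole step is a -68.5 kcal/mol reaction energy, between the two end minima. Only one starting conformer and arrangement of the partners was followed.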